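`O=[N+]([O-])c1cc[c:2]([O:7]/[CH:5]=[N:4]/c2ccccc2)cc1>>O=[N+]([O-])c1cc[c:2]([N:4](c2ccccc2)[CH:5]=[O:7])cc1`

`c1ccc(/[N:4]=[CH:5]/[O:7][c:2]2ccccc2)cc1>>c1ccc([N:4]([CH:5]=[O:7])[c:2]2ccccc2)cc1`

Each of the two reactions drawn here, read from left to right, is a Chapman rearrangement.

A single group separates the two reactants: the nitro member carries a nitro group where the hydrogen member carries a hydrogen atom, at the para position of the ring bound to O7. Each reactant is an aryl formimidate. Its carbon C5 bears one hydrogen, a single bond to O7 and a double bond to N4. O7 links C5 to the ring carbon C2, and N4 bears an unsubstituted phenyl ring. In both reactions the C2-N4 bond forms and the C2-O7 bond breaks, which carries the ring of C2 from oxygen to nitrogen. In the same step O7-C5 rises to a double bond and C5-N4 drops to a single bond. C5 keeps its hydrogen and stays bonded to both O7 and N4. The nitro group stands on neither a reacting atom nor a neighbour of one: its ring carbon lies opposite C2, three ring bonds away, and it travels with that ring. The products are formamides in which N4 bears two aryl rings and the formyl carbon C5, now double-bonded to O7. In the nitro member these rings are a phenyl and a para-nitrophenyl ring; in the hydrogen member both are phenyl rings.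

The barriers are given in electronic energy, in the gas phase; two barriers that lie 1.0 kcal/mol or less apart count as too close to call; one set of geometries, from B3LYP-D3(BJ)/def2-SVP, serves both levels; either member's barrier starts from the reactant at its lowest located minimum. The nitro member comes to a barrier of 40.7 kcal/mol at B3LYP-D3(BJ)/def2-SVP, the hydrogen member to one of 44.6 kcal/mol; between the two lies a gap of 3.9 kcal/mol, the nitro member being the lower. At ωB97M-V/def2-TZVP, the nitro member has a barrier of 40.4 kcal/mol and the hydrogen member one of 45.0 kcal/mol; the gap is 4.6 kcal/mol, and the lower barrier is the nitro member's. From B3LYP-D3(BJ)/def2-SVP to ωB97M-V/def2-TZVP the nitro member's barrier moves by -0.3 kcal/mol and the hydrogen member's by +0.4 kcal/mol; the gap, the hydrogen member's barrier less the nitro member's, goes from +3.9 kcal/mol to +4.6 kcal/mol: a move of 0.7 kcal/mol. Over 178 counted pairs, made of 132 reactions of this class, a gap moves by 0.5 kcal/mol in the median where a barrier moves by 0.5 kcal/mol (sizes alone), and by 1.0 kcal/mol or less in eight pairs of ten; counted over the 99 pairs whose gap is called at B3LYP-D3(BJ)/def2-SVP: the same order at ωB97M-V/def2-TZVP in 79, the other order in none, too close to call in 20; this pair is one of those counted. Where a further pair of the class comes in, the gap at B3LYP-D3(BJ)/def2-SVP carries over to ωB97M-V/def2-TZVP as it is, within 1.0 kcal/mol in eight cases of ten; a single barrier moves no further here than a gap: 0.5 kcal/mol in the median against 0.5 kcal/mol; how true either level is lies outside these numbers. This pair's gap moves by 0.7 kcal/mol, within the allowance of 1.0 kcal/mol; the nitro member has the lower barrier at B3LYP-D3(BJ)/def2-SVP and at ωB97M-V/def2-TZVP alike: the order holds.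

How often such an estimate holds was counted on some computed cases of the class; for further cases it may hold less often.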